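`C=C[CH:9](C[C:8](C)=[O:3])[OH:6]`

Four bonds have to be accounted for. C8-H9 forms and O3-H6 forms; C9-H9 breaks and O6-H6 breaks. Beside them, C9-O6 rises to a double bond and C8-O3 drops to a single bond. Nothing else in the skeleton is touched.

The starting molecule is `C=C[CH:9](C[C:8](C)=[O:3])[OH:6]`. C9 carries a vinyl group, the hydrogen H9 and the hydroxyl group made of O6 and H6. One methylene group separates C9 from C8, which is the carbon of a methyl ketone with O3 as its oxygen. The product is `C=C[C:9](C[CH:8](C)[OH:3])=[O:6]`. There the roles of the two carbons are exchanged: C9 is the carbonyl carbon next to the vinyl group, and C8 bears the former H9 and the hydroxyl group made of O3 and the former H6. So two hydrogens cross from one end of the molecule to the other, one from carbon to carbon and one from oxygen to oxygen. The reacting atoms C9, H9, C8, O3, H6 and O6 close a ring of six atoms at the transition state.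

What has to be known? Where do the four bonds to hydrogen stand at each end of the stretch in which they change? Where on that stretch does the transition state lie? Do the two hydrogens cross in a single event, and which of the bonds has come further at the top? How high is the top?

Two conventions must be fixed ahead of any number. For the bonds, bond orders are Wiberg bond orders in the IAO basis. For the energies, energies are given in electronic energy at B3LYP-D3(BJ)/def2-SVP in the gas phase, unless something else is named, and a barrier is counted from the minimum at the reactant end of the path.

Start at the reactant end and look at the two hydrogens and their partners on both sides. The calculation finds that at 1% of the stretch of the path in which the bonds change the electronic energy at B3LYP-D3(BJ)/def2-SVP in the gas phase is 19.0 kcal/mol above the minimum at the reactant end of the path, with C8-H9 at 2.08 Å (bond order 0.02), O3-H6 at 1.67 Å (0.11), C9-H9 at 1.13 Å (0.87), O6-H6 at 0.98 Å (0.76).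

The next thing to ask is how the path between the two ends is built. According to the computed path, the path runs in one stage. As for the location of the top, the transition state lies at 51% of the stretch of the path in which the bonds change. A sceptic then asks whether the bond changes themselves tell the same thing about the position, and judged by how far the bond changes have come, the transition state is central.

Now the bonds at the top, pair by pair, as far as a verdict exists. Take the two bonds that break: C9-H9 is further along than O6-H6 at the transition state. Take the two bonds that hold H6: at the transition state, O6-H6 and O3-H6 are about equally far along. Set the breaking bond at C9 against the new bond at O3: at the transition state, O3-H6 is less advanced than C9-H9.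

Then go to the product end and look at the same four distances again, now with H9 and H6 on their new partners. In the optimised path at 98% of the stretch of the path in which the bonds change the electronic energy at B3LYP-D3(BJ)/def2-SVP in the gas phase is 15.1 kcal/mol above the minimum at the reactant end of the path, with C8-H9 at 1.13 Å (bond order 0.89), O3-H6 at 0.98 Å (0.75), C9-H9 at 2.10 Å (0.02), O6-H6 at 1.64 Å (0.12).

What remains is the height of the top. The saddle point stands at a barrier in electronic energy above the minimum at the reactant end of the path at B3LYP-D3(BJ)/def2-SVP in the gas phase that comes to 53.4 kcal/mol. How does that number stand when the energy is recomputed on the same geometries with a second method? The recomputed value is a barrier in electronic energy above the minimum at the reactant end of the path at ωB97M-V/def2-TZVP//B3LYP-D3(BJ)/def2-SVP in the gas phase that comes to 58.0 kcal/mol.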